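Student: Given only `N[O:4][CH2:7][C:5]1(N)C[CH2:1]1` and `N[O:4][C:5]1(N)C[CH2:1][CH2:7]1`, how high a barrier and what kind of saddle point does one get for this ring expansion?

Tutor: Let me begin with somebody who had exactly that much to go on. On seeing the structures, the forecaster thought of a rearrangement in which a carbon skeleton shift is paired with a shift of the aminooxy group between two neighbouring carbons. The forecaster reasoned that breaking two sigma bonds inside a tight four-centre arrangement should be costly. The forecaster argued that C5 would take on cationic character as its ring bond stretched, and that the amino group on C5 could spread this charge. It reasoned that the incoming oxygen would act as a second helper of the same kind, so that the barrier should come out below that of a plain hydrocarbon analogue. The forecaster assumed a release of energy that would pull the saddle point toward the reactant side, but it thought that four bonds in flux would keep the geometry near symmetric. The forecaster concluded that the transition state would be central. For the two carbon-carbon distances, the forecaster pictured the breaking ring bond as stretched and expected the forming one to be the longer of the pair.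

Now read the drawings yourself. In the reactant, C5 is a ring atom of a cyclopropane; it carries an amino group and the methylene C7, and C7 carries O4 of the aminooxy group. In the product, C7 is a ring member of a cyclobutane, and O4 is bonded to C5. Four bonds differ between the two drawings. C7-C1 forms. C5-O4 forms. C5-C1 breaks. C7-O4 breaks. The four reacting atoms C1, C5, O4 and C7 make up a ring of four at the saddle point.

Bond orders (Wiberg, IAO basis) and IAO charges are ours, at B3LYP-D3(BJ)/def2-SVP on the geometries of the RGD1 data set. The saddle point and the energies are that set's own: electronic energies at B3LYP-D3/TZVP in the gas phase, each side as the set optimised it. The set assigned the saddle point to this reaction with a trained classifier, and it reports no path followed from it at a DFT level.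

For the geometry, the calculation gives C7-C1 at 2.17 Å and C5-O4 at 2.36 Å and C5-C1 at 2.08 Å and C7-O4 at 2.14 Å at the transition state. The next question is how much bonding these distances carry. Among the two forming bonds, the bond order of C7-C1 at the transition state, 0.45, is larger than that of C5-O4, 0.15. Among the two breaking bonds, the bond order of C5-C1 at the transition state, 0.17, is smaller than that of C7-O4, 0.25. Expressed as shares of each bond's change: C5-C1 stands at 83% of its change in bond order at the transition state, and C7-O4 stands at 77% of its change in bond order. For the forming pair: C7-C1 stands at 44% of its change in bond order, and C5-O4 stands at 13% of its change in bond order. On the carbon and oxygen partners of C7: C7-O4 is further along than C7-C1 at the transition state. Over all of them, the four forming and breaking bonds have made 55% of their change in bond order on average at the transition state, and the calculation gives a synchronicity of 0.68 at the transition state.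

You also asked about charge. The calculation finds C5 with a charge of 0.27 e at the transition state and O4 with a charge of -0.55 e.

Then the energies. The calculation gives a 69.9 kcal/mol barrier above the reactant. Between the two sides it gives a -9.6 kcal/mol reaction energy. For the way back it gives a 79.5 kcal/mol reverse barrier above the product.

That leaves the verdicts, item by item. On the height of the climb: the blind forecast of 45.0 kcal/mol for the barrier was 24.9 kcal/mol too low. On the place of the saddle point: the blind forecast that the transition state would be central holds: the transition state is central. On the new ring bond: the blind forecast of 2.15 Å for C7-C1 at the transition state was 0.02 Å too short, which counts as a hit. On the old ring bond: the forecast of 2.05 Å for C5-C1 was 0.03 Å too short, which counts as a hit.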